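How high is the barrier of the step below, and what does the word barrier stand for in its case?

In `C[C@H:7]1[CH:3]=[C:4](C2OCCO2)[CH2:5][N:8]=[N:9]1>>C/[CH:7]=[CH:3]/[C:4](C1OCCO1)=[CH2:5].[N:8]#[N:9]`, C7 carries a methyl group and is bonded to N9 and C3. C3 is doubly bonded to C4, and C4 carries a second ring through one of that ring's carbons. That second ring has five members, two of them oxygen atoms. C5 is a methylene group between C4 and N8, and N8 and N9 are joined by a double bond. Reading both sides of the reaction, C7-N9 and C5-N8 break. C3-C4 drops to a single bond, C7-C3 rises to a double bond and C4-C5 rises to a double bond. N8-N9 becomes the triple bond of dinitrogen. As drawn, from left to right, this step is a retro-Diels-Alder loss of dinitrogen from a 3,6-dihydropyridazine to a diene.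

Three things are open. How high is the saddle point of this step? What happens to that height when the bare electronic energy gives way to other kinds of energy? And from which point does the count begin?

What follows is electronic energy at ωB97M-V/def2-TZVP on geometries from B3LYP-D3(BJ)/def2-SVP in the gas phase wherever nothing else is named, with each barrier counted from the reactant at its lowest located minimum. The saddle point of the step carries a barrier of 12.4 kcal/mol in electronic energy above the reactant at its lowest located minimum at ωB97M-V/def2-TZVP//B3LYP-D3(BJ)/def2-SVP in the gas phase.

The first move away from the bare electronic energy brings in zero-point energy. The step then has a barrier of 10.8 kcal/mol in electronic energy with zero-point energy above the reactant at its lowest located minimum at ωB97M-V/def2-TZVP//B3LYP-D3(BJ)/def2-SVP in the gas phase. Enthalpy is the next kind. Here the step shows a barrier of 11.0 kcal/mol in enthalpy above the reactant at its lowest located minimum at ωB97M-V/def2-TZVP//B3LYP-D3(BJ)/def2-SVP in the gas phase. Free energy comes after it, with every vibration treated as harmonic. In this form the step has a barrier of 10.6 kcal/mol in free energy (harmonic, 1 atm) above the reactant at its lowest located minimum at ωB97M-V/def2-TZVP//B3LYP-D3(BJ)/def2-SVP in the gas phase. Going from electronic energy to free energy (harmonic, 1 atm) at B3LYP-D3(BJ)/def2-SVP in the gas phase lowers the barrier, counted from the reactant at its lowest located minimum, by 1.8 kcal/mol.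

The treatment of low modes after Grimme gives each vibration an entropy between that of a harmonic oscillator and that of a free rotor, the closer to the rotor the softer the vibration, while zero-point energy and enthalpy stay harmonic. With low modes handled this way, the step has a barrier of 10.7 kcal/mol in free energy (low modes after Grimme, 1 atm) above the reactant at its lowest located minimum at ωB97M-V/def2-TZVP//B3LYP-D3(BJ)/def2-SVP in the gas phase. The standard state comes last among the kinds of energy. The two treatments of the vibrations then give a barrier of 10.6 kcal/mol in free energy (harmonic, 1 M) above the reactant at its lowest located minimum at ωB97M-V/def2-TZVP//B3LYP-D3(BJ)/def2-SVP in the gas phase and a barrier of 10.7 kcal/mol in free energy (low modes after Grimme, 1 M) above the reactant at its lowest located minimum at ωB97M-V/def2-TZVP//B3LYP-D3(BJ)/def2-SVP in the gas phase.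

The starting point remains. One molecule stands on the left of the reaction. The path through the saddle point runs down on its reactant side into a minimum, and that minimum is a starting point of its own. Seen from there, the step has a barrier of 12.4 kcal/mol in electronic energy above the minimum at the reactant end of the path at ωB97M-V/def2-TZVP//B3LYP-D3(BJ)/def2-SVP in the gas phase.

Where does the step lead? It ends in the diene `C=C(/C=C/C)C1OCCO1` and dinitrogen `N#N`. The step carries a reaction energy in electronic energy between the minima at the two ends of the path at B3LYP-D3(BJ)/def2-SVP in the gas phase that comes to -31.6 kcal/mol. On the same path the calculation also places a reaction energy in electronic energy between the minima at the two ends of the path at ωB97M-V/def2-TZVP//B3LYP-D3(BJ)/def2-SVP in the gas phase that comes to -35.2 kcal/mol.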